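What do the reacting bonds look like at the saddle point of this step, and what does it cost to get there?

The step as drawn: `C[N+:1]([B-:2](F)(F)[CH2:3][C:9](c1ccc(C#N)cc1)=[CH2:8])=[CH2:4]>>C[N:1]([B:2](F)F)[CH2:4][CH2:8][C:9](c1ccc(C#N)cc1)=[CH2:3]`.

The step drawn here, read from left to right, is a transfer of the allyl group from boron to the imine carbon within the adduct of an allylborane with an imine, over a ring of six, giving an aminoborane.

Start with the left-hand structure. B2 carries two fluorines and is bonded to N1 and C3. N1 carries a methyl group and is double-bonded to C4, with the formal plus on N1 and the formal minus on B2. C3 is a methylene joined to C9. C9 bears a benzene ring with a cyano group at the position opposite, and it is double-bonded to the methylene end C8.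

Now compare the right-hand side. C8-C4 forms and C3-B2 breaks. The double bonds move too: C9-C3 rises to a double bond, while C8-C9 and N1-C4 each drop to a single bond. Boron ends up neutral and three-coordinate, bonded to nitrogen and the two fluorines.

Open questions for the saddle point. How long are the two bonds there? How far has each come? Does charge shift on the carbons at either end of the change? Is there an intermediate on the way?

In the calculation the six reacting atoms, C8, C4, N1, B2, C3 and C9, form a ring in a boat shape at the saddle point, which has lengths of 2.10 Å for C8-C4 and 1.87 Å for C3-B2 at the transition state. For scale, the reactant has a C3-B2 distance of 1.63 Å at the reactant end of the path. The product has a C8-C4 distance of 1.54 Å at the product end of the path.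

Conventions for what comes next: the bond orders are of Wiberg's kind, in the IAO basis and the charges are IAO charges, at B3LYP-D3(BJ)/def2-SVP.

C8-C4 has made 46% of its change in bond order at the transition state, and C3-B2 has made 36% of its change in bond order. Taking the pair, the two forming and breaking bonds have made 41% of their change in bond order on average. The saddle point is central.

The remaining ring bonds at that point: the saddle point shows C9-C3 with a bond order of 1.29 at the transition state, C8-C9 with a bond order of 1.40 and N1-C4 with a bond order of 1.40. B2-N1 is drawn single on both sides; the optimised structure has B2-N1 with a bond order of 0.88.

On charge, C4 carries -0.05 e on C4 at the reactant end of the path, against -0.10 e on C4 at the transition state. C3 carries -0.41 e on C3 at the reactant end of the path, against -0.39 e on C3 at the transition state.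

As for intermediates, the path runs in one stage.

Now the cost. Convention: unless something else is named, an energy here is an electronic energy at ωB97M-V/def2-TZVP on geometries from B3LYP-D3(BJ)/def2-SVP in the gas phase and a barrier is counted from the minimum at the reactant end of the path. The climb to the saddle point comes out as a 17.3 kcal/mol barrier at ωB97M-V/def2-TZVP//B3LYP-D3(BJ)/def2-SVP in the gas phase, in electronic energy, above the minimum at the reactant end of the path.

And where does the step end? The aminoborane lies at a -22.8 kcal/mol reaction energy at ωB97M-V/def2-TZVP//B3LYP-D3(BJ)/def2-SVP in the gas phase, in electronic energy, between the minima at the two ends of the path.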